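`Br[C:2]#[N+:1][O-:7].O=C1CCC[CH:9]=[C:6]1Cl>>O=C1CCC[C@H:9]2[C:2](Br)=[N:1][O:7][C@@:6]12Cl`

`N#C[C:2]#[N+:1][O-:7].O=C1CCC[CH:9]=[C:6]1Cl>>N#C[C:2]1=[N:1][O:7][C@:6]2(Cl)C(=O)CCC[C@H:9]12`

The two reactions shown share their class: either one, taken from left to right as drawn, is a 1,3-dipolar cycloaddition of a nitrile oxide to an alkene.

The left-hand side of the bromo member and of the cyano member holds the same partner: a six-membered cyclic ketone with a C9-C6 double bond, in which C6 carries chlorine and stands next to the carbonyl carbon, while C9 carries hydrogen. Beside it on each left-hand side stands a nitrile oxide, a chain of C2, N1 and O7 with a triple bond between C2 and N1, a positive formal charge on N1 and a negative one on O7. The right-hand side of each reaction holds one neutral molecule, in which a five-membered ring of C2, N1, O7, C6 and C9 is fused to the six-membered ring. Two bonds are new there, C2-C9 and O7-C6. C9-C6 drops to a single bond, C2-N1 is drawn double, and the formal charges on N1 and O7 are gone. The changed group is the one on C2: a bromine atom in the bromo member, a cyano group in the cyano member. On the left-hand side it sits on C2, at the end of the triple bond; on the right-hand side it sits on C2 again, the atom now bonded to C9, and thus directly on an atom whose bonds change.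

Right-hand side less left-hand side, taken between the separate, relaxed molecules of the two sides: that is either member's reaction energy; reactants and products keep the structures optimised at B3LYP-D3(BJ)/def2-SVP, at whichever level their energy is computed; neither the kind of energy nor the medium changes: each number is an electronic reaction energy in the gas phase; reaction energies are ranked with their signs, the more negative being the lower, and not ranked at 1.0 kcal/mol or less apart.

The bromo member's reaction energy at B3LYP-D3(BJ)/def2-SVP amounts to -45.4 kcal/mol, the cyano member's to -35.7 kcal/mol; the bromo member's reaction energy is the lower of the two, by 9.7 kcal/mol.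

At ωB97M-V/def2-TZVP the bromo member shows a reaction energy of -53.8 kcal/mol, the cyano member one of -47.2 kcal/mol; the bromo member's reaction energy is the lower of the two, by 6.6 kcal/mol.

The difference, the cyano member's reaction energy less the bromo member's, is what a formal exchange would cost or give: the cyano member's reaction forwards together with the bromo member's backwards.

Putting ωB97M-V/def2-TZVP in place of B3LYP-D3(BJ)/def2-SVP shifts the bromo member's reaction energy by -8.4 kcal/mol and the cyano member's by -11.5 kcal/mol; the difference was +9.7 kcal/mol and becomes +6.6 kcal/mol: a change of 3.1 kcal/mol.

Within the class (865 counted pairs from 961 reactions), 0.5 kcal/mol is the median size of a difference's change, 7.1 kcal/mol that of a reaction energy's shift; in eight pairs out of ten the change is 1.1 kcal/mol or less; for the 624 pairs that can be ranked at B3LYP-D3(BJ)/def2-SVP, the ranking at ωB97M-V/def2-TZVP is the same in 542, reversed in none and too close to call in 82; that count includes this pair.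

Looking ahead to the next pair of this class, take the difference at ωB97M-V/def2-TZVP to be its value at B3LYP-D3(BJ)/def2-SVP: within 1.1 kcal/mol of that value eight times out of ten; of the 624 ranked pairs the ranking survives in 542; for a single reaction energy the median shift is 7.1 kcal/mol, two times the difference's 0.5 kcal/mol or more; the accuracy of either level is not what these counts test.

In this pair the difference changes by 3.1 kcal/mol, outside the rule's 1.1 kcal/mol; the bromo member stays the lower member, at B3LYP-D3(BJ)/def2-SVP and at ωB97M-V/def2-TZVP.

How often such an estimate holds was counted on some computed cases of the class; for further cases it may hold less often.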